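`C[C:5]1(C)[C:1](=O)[O:8][C@@H:2]1C=O>>C[C:5](C)=[CH:2]C=O.O=[C:1]=[O:8]`

`C[C:5]1(C)[C:1](=O)[O:8][C@@H:2]1c1ccncc1>>C[C:5](C)=[CH:2]c1ccncc1.O=[C:1]=[O:8]`

Each of the two reactions drawn here, read from left to right, is a loss of carbon dioxide from a beta-lactone ([2+2] cycloreversion to an alkene).

One thing separates these two starting molecules: the group on C2, which is a formyl group in the formyl member and a pyridine ring in the 4-pyridyl member. Each molecule is built on a four-membered ring of C1, O8, C2 and C5. C1 is the carbonyl carbon of the lactone, with its double-bonded oxygen outside the ring, and it is joined to O8 and C5. C5 carries two methyl groups. C2 carries one hydrogen and the varied group. In the formyl member, that group is a carbon bearing a double-bonded oxygen and a hydrogen. In the 4-pyridyl member, it is a six-membered ring with one nitrogen, attached through the carbon opposite that nitrogen. In both reactions, C5-C1 and C2-O8 break. C5-C2 rises to a double bond, and O8-C1 rises to a double bond. The varied group sits directly on C2, an atom that gives up its bond to O8 and becomes one end of the alkene. C1, O8 and the carbonyl oxygen leave as carbon dioxide in both reactions. The other product is an alkene with two methyl groups on C5, and a hydrogen and the varied group on C2.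

The two barriers have the same kind of zero: the reactant at its lowest located minimum; the barriers are given in electronic energy, in the gas phase; gaps of 1.0 kcal/mol or less are left uncalled; each structure is the one optimised at B3LYP-D3(BJ)/def2-SVP, whatever the level of its energy.

The formyl member's barrier stands at 41.3 kcal/mol and the 4-pyridyl member's at 40.0 kcal/mol at B3LYP/def2-SVP: the 4-pyridyl member has the lower barrier, by 1.3 kcal/mol.

The formyl member comes to a barrier of 40.5 kcal/mol at B3LYP-D3(BJ)/def2-SVP, the 4-pyridyl member to one of 39.3 kcal/mol: the 4-pyridyl member has the lower barrier, by 1.2 kcal/mol.

The barriers move by -0.8 kcal/mol for the formyl member and by -0.7 kcal/mol for the 4-pyridyl member between B3LYP/def2-SVP and B3LYP-D3(BJ)/def2-SVP; the 4-pyridyl member's barrier less the formyl member's makes a gap of -1.3 kcal/mol before the change and of -1.2 kcal/mol after, a move of 0.1 kcal/mol.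

Among 196 counted pairs that 106 reactions of the class form, the sizes of the moves have these medians: 0.7 kcal/mol for a barrier, 0.2 kcal/mol for a gap; for eight of ten gaps the move is 0.4 kcal/mol or less; among the 147 pairs with a called gap at B3LYP/def2-SVP the order is the same at B3LYP-D3(BJ)/def2-SVP for 144, the other way round for none and too close to call for 3; this pair is among those counted.

For a further pair of this class, the gap at B3LYP-D3(BJ)/def2-SVP is usually found within 0.4 kcal/mol of the gap at B3LYP/def2-SVP; against a gap's 0.2 kcal/mol, a barrier's own median move is 0.7 kcal/mol: twice as much or more; these numbers leave aside how near either level comes to the truth.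

With 0.1 kcal/mol, the move of this pair's gap lies within the allowance of 0.4 kcal/mol; the 4-pyridyl member has the lower barrier at B3LYP/def2-SVP and at B3LYP-D3(BJ)/def2-SVP alike: the order holds.

How often such an estimate holds was counted on some computed cases of the class; for further cases it may hold less often.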